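Look at the ring as drawn, `O=[S@@:5]1[CH2:6][CH:2]=[CH:1][CH2:9][O:3]1`. It is a six-membered ring in which sulfur S5 carries one oxygen outside the ring and is bonded, inside the ring, to oxygen O3 on one side and to the methylene carbon C6 on the other. O3 is tied to a second methylene carbon, C9. Between the two methylene groups sit C2 and C1, joined by a double bond. The products are `O=[S:5]=[O:3]` and `[CH2:6]=[CH:2][CH:1]=[CH2:9]`, so the ring has to open at both methylene carbons. C6-S5 breaks and C9-O3 breaks. C6-C2 rises to a double bond, C1-C9 rises to a double bond, and C2-C1 drops to a single bond. O3-S5 rises to a double bond as O3 leaves with the sulfur. At the saddle point the reacting atoms form a ring of six atoms, and the arrangement treated here is the exo one.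

What does such a fragmentation cost? The forecaster reasoned that two sigma bonds are traded for a carbon-carbon pi bond and a sulfur-oxygen pi bond, with a ring given up as well. It expected the separated products to lie above the ring in electronic energy. The forecaster thought that the ring should not be deeply stabilized against the pieces. It also argued that both bonds must be stretched before the gain from conjugation comes in, so that the barrier should stand well above the reaction energy.

Now to the energies, and one convention covers them: unless something else is named, an energy here is an electronic energy at ωB97M-V/def2-TZVP on geometries from B3LYP-D3(BJ)/def2-SVP in the gas phase, and a barrier is counted from the reactant at its lowest located minimum. For the height of the saddle point, the blind forecast of 28.0 kcal/mol for the barrier in electronic energy above the reactant at its lowest located minimum at ωB97M-V/def2-TZVP//B3LYP-D3(BJ)/def2-SVP in the gas phase was 1.0 kcal/mol too high, which counts as a hit. On the balance between ring and fragments, the blind forecast of 11.0 kcal/mol for the reaction energy in electronic energy between the separate, relaxed molecules of the two sides at ωB97M-V/def2-TZVP//B3LYP-D3(BJ)/def2-SVP in the gas phase was 2.2 kcal/mol too high.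

That barrier is one reading of a single saddle point, and the same geometries can be scored with other methods. Side by side, on the geometries optimised at B3LYP-D3(BJ)/def2-SVP, the saddle point's and those of the minima on both sides, the barrier in electronic energy above the reactant at its lowest located minimum in the gas phase comes to 21.2 kcal/mol at B3LYP-D3(BJ)/def2-SVP, 29.4 kcal/mol at M06-2X/6-311+G(d,p), 30.7 kcal/mol at M06-2X/6-31G(d), 25.9 kcal/mol at ωB97X-D/def2-TZVP and 27.0 kcal/mol at ωB97M-V/def2-TZVP. Each of these can be read as a shift against the method that made the geometries. Taking the range-separated functional to begin with, set against B3LYP-D3(BJ)/def2-SVP, ωB97X-D/def2-TZVP//B3LYP-D3(BJ)/def2-SVP raises the barrier, counted from the reactant at its lowest located minimum, by 4.7 kcal/mol, both in electronic energy in the gas phase. With the triple-zeta Minnesota set-up, set against B3LYP-D3(BJ)/def2-SVP, M06-2X/6-311+G(d,p)//B3LYP-D3(BJ)/def2-SVP raises the barrier, counted from the reactant at its lowest located minimum, by 8.2 kcal/mol, both in electronic energy in the gas phase. In the double-zeta variant of it, set against B3LYP-D3(BJ)/def2-SVP, M06-2X/6-31G(d)//B3LYP-D3(BJ)/def2-SVP raises the barrier, counted from the reactant at its lowest located minimum, by 9.5 kcal/mol, both in electronic energy in the gas phase.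

The surroundings are the remaining variable, tried with two solvents and two continuum models each. For the polar solvent, going from the gas phase to a conductor-like polarizable continuum model of acetonitrile at B3LYP-D3(BJ)/def2-SVP, in electronic energy, moves the barrier, counted from the reactant at its lowest located minimum, by 0.5 kcal/mol, which counts as about the same, and going from the gas phase to the SMD (solvation model based on density) continuum model of acetonitrile at B3LYP-D3(BJ)/def2-SVP, in electronic energy, moves the barrier, counted from the reactant at its lowest located minimum, by 0.6 kcal/mol, which counts as about the same. For the hydrocarbon solvent, going from the gas phase to a conductor-like polarizable continuum model of toluene at B3LYP-D3(BJ)/def2-SVP, in electronic energy, moves the barrier, counted from the reactant at its lowest located minimum, by 0.3 kcal/mol, which counts as about the same, and going from the gas phase to the SMD (solvation model based on density) continuum model of toluene at B3LYP-D3(BJ)/def2-SVP, in electronic energy, moves the barrier, counted from the reactant at its lowest located minimum, by 0.4 kcal/mol, which counts as about the same.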